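Put yourself in the forecaster's seat. You get the structures, the list of bonds that change and the question, and you get no length, no energy and no charge from the calculation. Here is the step, with labels on the reacting atoms: `[H]/N=[C:6](\N)[C:8](=C)/[CH:5]=[N:1]/N>>[H]/N=[C:6](\N)[N:1](N)[CH:5]=[C:8]=C`.

Read the left side with me. C6 carries two nitrogens and is bonded to C8. C8 bears a methylene end and is joined to C5, and C5 is double-bonded to N1, which carries a further nitrogen. Now the right side. What has moved? C6 is now bonded to N1, and C8 stands between two double bonds, one to C5 and one to the methylene end. So C6-N1 forms and C6-C8 breaks, while C8-C5 rises to a double bond and C5-N1 drops to a single bond. C6 travels from C8 to N1 across a three-atom unit, and the reacting atoms C6, C8, C5 and N1 make a ring of four atoms at the transition state.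

What would you make of that with no computer at hand? The forecaster reasoned that C6, with its two nitrogens, would be an electrophilic carbon. It reasoned that N1, with its lone pair and its amino neighbour, should be a decent nucleophile. The lone pair on N1 would then attack C6 while the electrons of C6-C8 would flow back toward the new double bond. That polar character should make the climb easier than in an all-carbon shift of the same kind. The forecaster expected a price for the ring of four atoms, and it expected a further price for the lost carbon-carbon bond and the lost conjugation of the reactant. The forecaster judged from both sides what the barrier would be.

And the transition state? Both partial bonds were expected to be long and of similar extent, with C6-N1 slightly shorter because the nucleophilic nitrogen would engage early. The forecaster concluded that the geometry would be roughly symmetric between the two ends of the path, and that the transition state would be central.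

Now to the calculation, one item at a time. What kind of path is this? The path has a single stage. A word on the energies you are about to meet: energies are given in electronic energy at ωB97M-V/def2-TZVP//B3LYP-D3(BJ)/def2-SVP in the gas phase, unless something else is named, and a barrier is counted from the minimum at the reactant end of the path. How high is the climb? The calculation gives a barrier of 76.5 kcal/mol in electronic energy above the minimum at the reactant end of the path at ωB97M-V/def2-TZVP//B3LYP-D3(BJ)/def2-SVP in the gas phase. The blind forecast of 40.0 kcal/mol for the barrier in electronic energy above the minimum at the reactant end of the path at ωB97M-V/def2-TZVP//B3LYP-D3(BJ)/def2-SVP in the gas phase came out 36.5 kcal/mol too low. The step as a whole carries a reaction energy of 21.5 kcal/mol in electronic energy between the minima at the two ends of the path at ωB97M-V/def2-TZVP//B3LYP-D3(BJ)/def2-SVP in the gas phase.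

Turn now from energies to geometry, and take the bond that breaks. In the optimised structures you find C6-C8 at 1.51 Å at the reactant end of the path and C6-C8 at 1.89 Å at the transition state. The forecast of 2.05 Å for C6-C8 came out 0.16 Å too long. Now the bond that forms. Here the calculation has C6-N1 at 1.40 Å at the product end of the path and C6-N1 at 1.61 Å at the transition state. The forecast of 1.95 Å for C6-N1 came out 0.34 Å too long.

One convention comes in at this point: bond orders are Wiberg bond orders in the IAO basis and charges are IAO charges, at B3LYP-D3(BJ)/def2-SVP. How far have the bonds come at the saddle point? The bonds being made and broken carry a bond order of 0.70 for C6-N1 at the transition state and a bond order of 0.51 for C6-C8. The pair along the chain from C8 through C5 to N1 shows a bond order of 1.36 for C8-C5 and a bond order of 1.45 for C5-N1. Put on a scale from one end of the path to the other, C6-N1 stands at 65% of its change in bond order, and C6-C8 stands at 48% of its change in bond order. C6-N1 is further along than C6-C8 at the transition state, and the two forming and breaking bonds have made 57% of their change in bond order on average at the transition state. Where does that put the transition state on the path? The blind forecast that the transition state would be central holds: the transition state is central.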